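`O=[CH:9][CH:6](O)[CH:5]=[O:2]`

Let us start with what stands on the board. The central carbon, C6, carries a hydroxyl group and two formyl groups. One formyl group has C9 as its carbon. The other has C5 as its carbon and O2 as its oxygen. So C6 sits between two carbonyl carbons, and the hydroxyl group is the only other heavy group on it. The reaction we want to think through is `O=[CH:9][CH:6](O)[CH:5]=[O:2]>>O=[CH:9][O:2]/[CH:5]=[CH:6]/O`.

Let us read across the arrow. On the right, O2 links C5 and C9, and C9 keeps its own carbonyl oxygen. C5 and C6 are joined by a double bond, and the hydroxyl group is still on C6. Counting what changes, one bond forms, one breaks, and two more change their order. The C9-O2 bond forms and the C6-C9 bond breaks. C6-C5 rises to a double bond and C5-O2 drops to a single bond. At the transition state the reacting atoms C6, C5, O2 and C9 form a ring of four atoms.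

What might we make of this from the structures alone? The forecaster reasoned that a four-centre shift of a sigma bond should be costly. It argued that the migrating carbon would have to stay partly bonded to both of its termini. The hydroxyl group on C6 was thought to help by pushing electron density into C6 as C6-C9 loosened. The forecaster pictured enolate character spreading through C5 onto O2. That oxygen would then act as the nucleophile, and C9 should be a good acceptor for it. The forecaster expected C9-O2 to change before C6-C9. The forecaster argued that a four-membered arrangement would be no minimum, so the path should run through one transition state in a single continuous stage. It reasoned that both bonds would be partial at the saddle point, so that point should sit centrally between the two ends. From this balance of cost and help the forecaster inferred a figure for the barrier.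

Now let us walk the path as the calculation has it. For the energies, unless something else is named, an energy here is an electronic energy at B3LYP-D3(BJ)/def2-SVP in the gas phase, and a barrier is counted from the minimum at the reactant end of the path. For the bonds, charges are IAO charges and bond orders are Wiberg bond orders in the IAO basis.

We keep our eyes on C9 and its two partners, O2 and C6. Let us stop on the climb and look at them: at 25% of the stretch of the path in which the bonds change the electronic energy at B3LYP-D3(BJ)/def2-SVP in the gas phase is 28.3 kcal/mol above the minimum at the reactant end of the path, with C9-O2 at 2.10 Å (bond order 0.15), C6-C9 at 1.83 Å (0.72).

Where does the transition state lie? The transition state comes at 48% of the stretch of the path in which the bonds change. The blind forecast that the transition state would be central holds: judged by how far the bond changes have come, the transition state is central.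

How high is that saddle point? The climb comes out as a barrier in electronic energy above the minimum at the reactant end of the path at B3LYP-D3(BJ)/def2-SVP in the gas phase that comes to 42.6 kcal/mol. Beside it stands a barrier in electronic energy above the minimum at the reactant end of the path at ωB97M-V/def2-TZVP//B3LYP-D3(BJ)/def2-SVP in the gas phase that comes to 46.3 kcal/mol. On the height, the blind forecast of 45.0 kcal/mol for the barrier in electronic energy above the minimum at the reactant end of the path at B3LYP-D3(BJ)/def2-SVP in the gas phase lies 2.4 kcal/mol over the calculated value.

Next we take each of the two bonds at C9 on its own. C9-O2 is half changed at 50% of the stretch of the path in which the bonds change. C6-C9 is half changed at 44% of that stretch. Concerning the sequence, the blind forecast that C9-O2 would change before C6-C9 along the path has the numbers leaning against it: they put C6-C9 ahead, though not by enough on every measure for a firm call. The forecast that the path would run in one stage holds: the path runs in one stage.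

What remains for us is the far side of the saddle point, with the same atoms in view. Here we look once more at C9 and its two partners: at 76% of the stretch of the path in which the bonds change the electronic energy at B3LYP-D3(BJ)/def2-SVP in the gas phase is 18.1 kcal/mol above the minimum at the reactant end of the path, with C9-O2 at 1.44 Å (bond order 0.92), C6-C9 at 2.33 Å (0.06). At 76% of that stretch the path is not yet at its end: the energy there lies 23.0 kcal/mol above the minimum at the product end of the path. The step has a reaction energy of -4.9 kcal/mol in electronic energy between the minima at the two ends of the path at B3LYP-D3(BJ)/def2-SVP in the gas phase.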